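`o1c2ccc(F)cc2[c:2](n1)[CH:8]1[CH2:4][CH2:6][N:7]([CH2:1][CH2:5]1)[C:9](=O)[NH:3]c1nc(C)cs1`

Start with the rings: a methylthiazole at one end, a piperidine in the middle and a fluorobenzisoxazole at the other end. The thiazole carbon between sulfur and nitrogen carries N3, N3 bonds to the carbonyl carbon C9, and C9 bonds to the piperidine nitrogen N7, which makes a urea link between those rings. C2 of the benzisoxazole bonds straight to C8, the ring carbon across from N7. The methyl sits on the thiazole carbon next to the ring nitrogen, and the fluorine sits on the benzene part of the benzisoxazole. Here is the whole molecule:

`o1c2ccc(F)cc2[c:2](n1)[CH:8]1[CH2:4][CH2:6][N:7]([CH2:1][CH2:5]1)[C:9](=O)[NH:3]c1nc(C)cs1`

The moving part is the piperidine ring, traced around as C6-C4-C8-C5-C1-N7. The step is a piperidine ring passing out of its chair. C2 on C8 is axial in the starting chair. From the chair the ring moves to a boat-like form. The structures and energies were computed with OrbMol v2, a neural network potential.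

The forecaster looked at N7 first and reasoned that its lone pair was delocalised into the carbonyl at C9, which left the nitrogen flattened. A flattened N7 carried less torsional strain and already resembled the geometry of the transition region, so the forecaster put the barrier somewhat below that of a plain cyclohexane ring. The urea was taken to stay almost planar throughout, with the thiazolyl amino arm as a spectator and only small shifts at C1 and C6 from contact with the urea. The forecaster then turned to the start, where the axial benzisoxazole on C8 was seen as strained against the axial hydrogens on C1 and C6. Leaving the chair was thought to splay that group away and relieve those contacts, which trimmed both the barrier and the end energy relative to the unsubstituted ring. The flat aromatic group was also free to turn and ease its contacts. The twist-boat was therefore placed only modestly above the start, while the crossing was judged to cost clearly more, as eclipsing around C4-C8-C5 still had to be paid for.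

Now the calculation. The potential was trained to match ωB97M-V in def2-TZVPD. Every number below comes from that energy surface. Numbers mean gas-phase electronic energy, measured from the starting form. The path out of the chair crosses a saddle point 4.9 kcal/mol above the start. One starting conformer underlies the barrier. For the barrier the guess stood at 8.5 kcal/mol, 3.6 kcal/mol too high. The end lies 2.7 kcal/mol above the start. The guess for end minus start, 3.5 kcal/mol, came out 0.8 kcal/mol too high. The end form sits behind a barrier of 2.2 kcal/mol for the way back.

Now the urea side, where C9 holds the carbonyl oxygen and bonds to both N3 and N7. At the transition state the angle sum at N7 comes to 360°; it is about 355° in the chair and about 360° in the boat-like form. At the saddle point the tilt about C9-N7, counted from flat, comes to about 5°. A chair with an axial group need not be the lower of the ring's two chairs. Other ways out of this chair, and the other chair, were not computed.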